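I begin with what stays put. Every bond survives the step, and the start and the end share one drawing. I take `c1c2c(ccc1)[n:1](CCC)[c:6]([NH:8][C:4](=[O:5])/[CH:3]=[CH:2]/c1ccccc1)n2`, compound P, and `C1C[C@@H]2CN(S(=[O:10])(=O)C1)[C@H](CN2)CCc1[c:17]([cH:12]ccc1F)[NH:14][C:9]([CH2:11][CH:16](c1ccc(F)cc1)c1ccc(F)cc1)=[O:13]`, compound Q. Each shows a turn around the bond from carbon to nitrogen of an N-aryl amide. The axis atoms read alike: in each, a carbonyl carbon holds a nitrogen, and that nitrogen carries one hydrogen and one ring carbon. The neural network potential OrbMol v2 provided the energies and structures. The surroundings part ways. In compound P, C4 bears an alkene chain ending in a phenyl ring, and C6 sits in a fused ring system between two ring nitrogens. In compound Q, C9 bears a methylene, C11, leading to a carbon with two fluorophenyl groups. There C17 belongs to a fluorine-bearing benzene ring, and a chain on that ring reaches a sulfonyl group holding O10.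

Compound P comes first. C6 and H8 of compound P trade places: C6 is on the side of O5 before the turn, H8 after the turn. I follow the torsions. The torsion angle O5-C4-N8-H8 of compound P reads 79° at the saddle, against about -155° before the turn and about 0° after the turn. The torsion O5-C4-N8-C6 of compound P moves from about -10° through -56° at the transition state to about -155°. At the saddle point both groups on N8 of compound P lean toward O5, one on each face of the carbonyl plane. Now the axis and its nitrogen. C4-N8 of compound P goes from 1.38 Å before the turn to 1.46 Å in the transition state and to 1.39 Å after the turn. The total of the bond angles around N8 of compound P moves from 352° through about 345° at the transition state to 354°. C4-O5 of compound P is 1.21 Å before the turn, 1.20 Å in the transition structure and 1.21 Å after the turn. I check the neighbours. A turn about C6-N8 of compound P comes with the motion. The twist about C6-N8 (zero when flat) of compound P is about 60° before the turn, about 35° in the transition state and about 45° after the turn. Before the turn the tilt about C4-C3, counted from flat, of compound P is about 20°, at the saddle point about 10°, after the turn about 20°. Time for the energies. Gas-phase electronic energy is meant, counted from the starting form. I read off a climb of 12.3 kcal/mol to the saddle point for compound P. One starting conformer of each molecule was followed. Counted from the start, the final form of compound P is 2.8 kcal/mol higher. I write down 9.5 kcal/mol for the reverse step of compound P.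

Compound Q gets the same walk. Before the turn C17 of compound Q stands on the side of O13, and after the turn H14 does. Before the turn the torsion angle O13-C9-N14-H14 of compound Q is about -175°, at the transition state 119°, after the turn about 5°. The torsion angle O13-C9-N14-C17 of compound Q reads -107° in the transition structure, against about -5° before the turn and about -160° after the turn. At the transition state C17 and H14 of compound Q straddle the carbonyl plane and lean away from O13. I turn to the bonds at the centre. C9-N14 of compound Q goes from 1.36 Å before the turn to 1.44 Å at the transition state and to 1.38 Å after the turn. The total of the bond angles around N14 of compound Q moves from 359° through about 340° at the saddle point to 358°. C9-O13 of compound Q is 1.22 Å before the turn, 1.20 Å at the saddle and 1.21 Å after the turn. I keep an eye on the sulfonyl oxygen. The contact H14···O10 of compound Q moves from 2.4 Å through 2.1 Å at the saddle point to 3.6 Å. Two neighbouring bonds join in. C9-C11 of compound Q turns as well on the way. The torsion O13-C9-C11-C16 of compound Q goes from about 100° before the turn to 19° in the transition structure and to about 45° after the turn. N14-C17 of compound Q turns as well on the way. The tilt about N14-C17, counted from flat, of compound Q goes from about 65° before the turn to about 25° in the transition structure and to about 45° after the turn. I then find an 18.2 kcal/mol barrier for compound Q. Counted from the start, the final form of compound Q is 9.2 kcal/mol higher. I also note a return barrier of compound Q of 9.0 kcal/mol.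

I pause over where the numbers come from. OrbMol v2 mimics ωB97M-V with def2-TZVPD. That covers every energy and geometry above. One saddle point was found per molecule, and others may exist. I set the two climbs side by side. Compound Q has the higher barrier, 5.9 kcal/mol above that of compound P. I glance back at the drawings: an alkene chain in one, a sulfonyl ring system in the other. These are different molecules, so a gap in barrier need not come from the axis alone.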